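`N#C[C@H:6]1[C:2](=O)[CH:5]=[C:9]1c1ccoc1`

Take the bonds C2-C6, C2-C5, C5-C9 and C9-C6, and keep your eye on them in this reaction: `N#C[C@H:6]1[C:2](=O)[CH:5]=[C:9]1c1ccoc1>>N#C/[CH:6]=[C:9](/c1ccoc1)[CH:5]=[C:2]=O`. The step drawn here, read from left to right, is an electrocyclic ring opening of a cyclobutenone to a vinylketene. What do you have on the left? The reactant is a four-membered ring of carbon atoms with a ketone in it. C2 carries the carbonyl oxygen, C5 carries one hydrogen, C9 carries the furan ring, and C6 carries one hydrogen and the cyano group and is drawn as a stereocentre. C5 and C9 share the ring's double bond. And on the right? You have an open chain: the cyano group on C6, then C9 with the furan ring, then C5 with its hydrogen, then C2, which is doubly bonded to both C5 and its oxygen. Which bond is gone? C2-C6 breaks. Which pair of atoms is newly joined? None is. What becomes of the other three ring bonds? C9-C6 rises to a double bond, drawn with the cyano group opposite the furan ring. C5-C9 drops to a single bond, and C2-C5 rises to a double bond. C6 is no longer a stereocentre. Both levels are run on one set of geometries, from B3LYP-D3(BJ)/def2-SVP; a reaction energy is the difference between the minima at the two ends of the path; the comparison is of electronic energies in the gas phase. This step's reaction energy reads -4.6 kcal/mol at B3LYP-D3(BJ)/def2-SVP and -2.2 kcal/mol at ωB97M-V/def2-TZVP; that is a shift of +2.4 kcal/mol. In this class, with 127 steps counted, shifts run from +1.9 kcal/mol to +5.0 kcal/mol in eight cases of ten, with a median of +3.3 kcal/mol; this step is among those counted and lies inside that span. As to a further step of the class, the estimate of the reaction energy at ωB97M-V/def2-TZVP is the value at B3LYP-D3(BJ)/def2-SVP plus 3.3 kcal/mol, give or take 1.7 kcal/mol (how far the span above reaches from its median); what the margin covers is the shift's spread among the counted steps, not the error of either level. Applied to this step, the rule turns -4.6 kcal/mol into -1.3 kcal/mol (plus 3.3 kcal/mol); the value computed at ωB97M-V/def2-TZVP is -2.2 kcal/mol, a gap of 0.9 kcal/mol, inside the margin.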